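`O=[C:9]=[CH:1]Br.Fc1cc(F)cc([CH:7]=[O:5])c1`

Bromine and one hydrogen sit on C1 of the ketene `O=[C:9]=[CH:1]Br`, and C1 is joined by a double bond to C9, which carries a second double bond to an oxygen atom that takes no part in the bond changes of this step. The aldehyde `Fc1cc(F)cc([CH:7]=[O:5])c1` has one hydrogen on C7 and a phenyl ring that bears two fluorine atoms, each meta to the ring carbon joined to C7. C7 is joined by a double bond to O5, and O5 has no other neighbour. The reaction as drawn is `O=[C:9]=[CH:1]Br.Fc1cc(F)cc([CH:7]=[O:5])c1>>O=[C:9]1[C@@H:1](Br)[C@H:7](c2cc(F)cc(F)c2)[O:5]1`. The step drawn here, read from left to right, is a [2+2] cycloaddition of a ketene with a carbonyl compound to a beta-lactone.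

Two bonds form, each between an atom of one molecule and an atom of the other. C1-C7 forms between the bromine-bearing carbon of the ketene and the aldehyde carbon. C9-O5 forms between the ketene carbon that holds the oxygen and the aldehyde oxygen. C1-C9 drops to a single bond, and C7-O5 drops to a single bond. The bonds to bromine and to fluorine stay as drawn, as do the bonds to the hydrogens on C1 and C7. The product `O=[C:9]1[O:5][C@@H:7](c2cc(F)cc(F)c2)[C@@H:1]1Br` holds a new four-membered ring of C9, C1, C7 and O5. In it C1 bears the bromine and its hydrogen, C7 bears the fluorinated phenyl ring and its hydrogen, C9 keeps its double bond to the outer oxygen, and O5 is bonded to two carbons, C7 and C9. C1 and C7 are new stereocentres, each drawn with a defined configuration.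

On geometries from B3LYP-D3(BJ)/def2-SVP throughout: electronic energies in the gas phase, with barriers from the separated molecules. From B3LYP-D3(BJ)/def2-SVP to ωB97M-V/def2-TZVP this step's barrier goes from 11.6 kcal/mol to 18.4 kcal/mol: by +6.8 kcal/mol. Among the 357 steps of its class computed alike the median move is +4.8 kcal/mol; between +3.5 kcal/mol and +6.6 kcal/mol lie eight of ten: this step lies over the upper end of that span. What to allow for on a next step of this class computed alike: 1.8 kcal/mol around the barrier at B3LYP-D3(BJ)/def2-SVP with the class's median added, as in eight of ten or more of these steps. This step's own sum, 16.4 kcal/mol, misses its barrier at ωB97M-V/def2-TZVP by 2.0 kcal/mol: more than the allowance.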